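Notes to self on the addition of dihydrogen to an isocyanate, worked from the drawings first. The whole step is `NC(O)(O)[N:8]=[C:3]=O.[H][H]>>NC(O)(O)[NH:8][CH:3]=O`. The isocyanate `NC(O)(O)[N:8]=[C:3]=O` has N8 doubly bonded to C3, and C3 is doubly bonded to an oxygen. On its other side N8 carries a carbon that bears an amino group and two hydroxyl groups. C3 itself has only N8 and the oxygen as neighbours. The second reactant is `[H][H]`, with atoms Ha and Hb.

What has to happen, read off both sides of the arrow. Ha-Hb breaks. C3-Hb forms and N8-Ha forms. N8-C3 drops to a single bond. The four reacting atoms N8, C3, Hb and Ha make a ring of four atoms at the transition state, and the product is `NC(O)(O)NC=O`.

Now what one would expect with only the drawings at hand. The forecaster reasoned that a four-centre addition with no catalyst should be costly, since a strong bond between the two hydrogens would have to be split in a poorly overlapped arrangement. It thought that the nitrogen end could polarise the hydrogen molecule, so the cost might come out somewhat below that of a plain alkene. The forecaster pictured the hydrogen molecule as already stretched at the saddle point, and it expected N8-Ha to complete itself only on the way down. Ha-Hb was therefore expected to change before N8-Ha. The forecaster argued that the nitrogen-carbon-oxygen angle would also have to close as C3 becomes trigonal, so the transition state should be late. Since one saddle point would cover all the bond changes, the forecaster expected a path in one stage.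

Conventions before any number. For the energies, barriers are counted from the complex of the two partners; unless something else is named they are given in electronic energy, in the gas phase, at B3LYP-D3(BJ)/def2-SVP. For the bonding measures, by bond order is meant the Wiberg bond order in the IAO basis, by charge the IAO charge.

Now walk the path from the reactant end. The thing to look at near the start is how close Hb stands to C3 and Ha to N8, and what the hydrogen molecule looks like there: 26% into the stretch of the path in which the bonds change, the electronic energy at B3LYP-D3(BJ)/def2-SVP in the gas phase stands at 40.4 kcal/mol above the complex of the two partners; C3-Hb is 1.76 Å long (bond order 0.09), N8-Ha is 1.68 Å long (0.05), Ha-Hb is 0.79 Å long (0.76).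

Next question: where is the top? In the calculation, the transition state lies at 57% of the stretch of the path in which the bonds change. About that position: the blind forecast that the transition state would be late does not hold: judged by how far the bond changes have come, the transition state is central.

How high is the top? The path's own answer is a barrier of 58.1 kcal/mol in electronic energy above the complex of the two partners at B3LYP-D3(BJ)/def2-SVP in the gas phase. The second level, on the same geometry, has a barrier of 59.3 kcal/mol in electronic energy above the complex of the two partners at ωB97M-V/def2-TZVP//B3LYP-D3(BJ)/def2-SVP in the gas phase. Set against these heights, the blind forecast of 50.0 kcal/mol for the barrier in electronic energy above the complex of the two partners at B3LYP-D3(BJ)/def2-SVP in the gas phase was 8.1 kcal/mol too low.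

Then the sequence of the bond changes. For the two new bonds to hydrogen, along the path C3-Hb and N8-Ha change together. As for the bond between the two hydrogens, the blind forecast that Ha-Hb would change before N8-Ha along the path has the numbers leaning in its favour: the bond orders near the start put Ha-Hb ahead, though the lead is not large enough on every measure for a firm call.

Does anything interrupt the path between top and product? The forecast that the path would run in one stage holds: along the path the bonds change in one stage.

Finally the product end. Here the things to check are the two bonds to hydrogen in the formamide unit and the distance between Ha and Hb: 96% into the stretch of the path in which the bonds change, the electronic energy at B3LYP-D3(BJ)/def2-SVP in the gas phase stands at 15.4 kcal/mol above the complex of the two partners; C3-Hb is 1.27 Å long (bond order 0.80), N8-Ha is 1.04 Å long (0.83), Ha-Hb is 1.50 Å long (0.01).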